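I begin with the step as drawn: `Cn1cc([c:4]c(c1=O)N(C(NC)=O)C[CH:6]=[CH2:7])-c1ccc(F)c(c1CO)N1C(c2ccc(N(C)C)cc2CC1)=O>>c1(=O)n(cc(-c2ccc(c(N3C(=O)c4c(cc(cc4)N(C)C)CC3)c2CO)F)[c:4]2[C@H:6]([CH2:7])CN(C(=O)NC)c12)C`. C4 is a carbon of the pyridone ring, and it carries the radical. One ring neighbour of C4 bears the aryl group. The other ring neighbour bears the nitrogen of the urea group. That same nitrogen holds the allyl group, whose internal alkene carbon is C6 and whose methylene end is C7.

The drawing shows a five-membered ring closure by an aryl radical onto an allyl group.

So I write down the bond changes and commit to them. C6-C4 forms. C7-C6 becomes a single bond, and C7 carries the radical in the product.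

What would one expect from these structures? The forecaster reasoned that the radical at C4 should be localized and highly reactive. It expected the exchange of a weak alkene pi bond for a new carbon-carbon single bond to be strongly exothermic. The forecaster thought the allyl arm would have to twist toward C4. It expected that twist to be the main cost. The forecaster also reasoned that stabilizing contacts in the reactant would raise the barrier a little. It expected an early transition state with a long forming bond.

Now I turn to the transition state. The optimised structure has C6-C4 at 2.33 Å in the transition state and C7-C6 at 1.34 Å at the saddle. The forecast of 2.29 Å for C6-C4 is 0.04 Å shorter than the calculated value.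

I set the two other pictures beside it. The open arm has C7-C6 measuring 1.33 Å at the path's start. The closed form has C6-C4 measuring 1.53 Å at the path's product end and C7-C6 at 1.48 Å at the path's product end.

Next I need the height. For that, gas-phase electronic energy is meant, measured from the reactant-side minimum. Behind the geometries and energies stands OrbMol v2 (a neural network potential). The computation yields a 1.4 kcal/mol barrier. The blind guess of 6.5 kcal/mol for the barrier lies 5.1 kcal/mol over the calculated value. A single starting conformer underlies the barrier.

One question remains: where does the step finish? I write down a reaction energy of -32.8 kcal/mol, from one end of the path to the other. The potential imitates ωB97M-V/def2-TZVPD.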